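`CC(C)(C)[N:5]=[N+:6]=[N-:9].C[C:7]#[C:8]Br`

If I swap the tert-butyl group on the azide for an isopropyl group, what changes in its reaction with the bromoalkyne?

How much can one group on N5 do, when N5 is itself an atom that gains a bond in this step? Start from the structures. The tert-butyl member joins `CC(C)(C)N=[N+]=[N-]` to `CC#CBr`, and the isopropyl member joins `CC(C)N=[N+]=[N-]` to that same partner. The whole step, with its labels, is `CC(C)(C)[N:5]=[N+:6]=[N-:9].C[C:7]#[C:8]Br>>CC(C)(C)[n:5]1[n:6][n:9][c:7](C)[c:8]1Br`. Read the azide from its substituted end: the alkyl group, then N5, N6 and N9. The alkyne offers C8, which carries the bromine, and C7, which carries the methyl group. Two bonds form, N5-C8 and N9-C7, and the product of the tert-butyl member is the five-membered ring `C[c:7]1[n:9][n:6][n:5](C(C)(C)C)[c:8]1Br`. The group that varies sits directly on N5. In one member the carbon attached to N5 carries three methyl groups; in the other it carries two methyl groups and a hydrogen. Everything else is identical.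

Three questions are open. What does the swap do to the barrier? Does the new bond at N5 stand differently from the new bond at the other end of the azide? And where does each reaction end?

Take the barrier. For the energies, barriers are counted from the separated molecules; unless something else is named they are given in electronic energy, in the gas phase, at ωB97M-V/def2-TZVP//B3LYP-D3(BJ)/def2-SVP. Going from the tert-butyl member to the isopropyl member lowers the barrier in electronic energy above the separated molecules at ωB97M-V/def2-TZVP//B3LYP-D3(BJ)/def2-SVP in the gas phase by 2.1 kcal/mol, from 22.1 kcal/mol to 20.0 kcal/mol.

Now look inside each transition state. Charges are IAO charges and bond orders are Wiberg bond orders in the IAO basis, at B3LYP-D3(BJ)/def2-SVP. The swap was made at N5, and N5-C8 is therefore the bond to ask about, set beside N9-C7 at the other end of the azide. How do these two bonds stand in the tert-butyl member? At the transition state of the tert-butyl member, N9-C7 and N5-C8 are about equally far along. And how do they stand in the isopropyl member? At the transition state of the isopropyl member, N5-C8 and N9-C7 are about equally far along. Where on the path do these two saddle points lie? The transition state is early in both members.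

Next, take the two forming bonds as a pair, along with the atoms at their ends: the two members are about the same in the mean share of their change in bond order that the two forming bonds have made, the charge on N5, the charge on N9, the charge on C8, the charge on C7 and the synchronicity, all at the transition state.

Where does each reaction end? The reaction energy in electronic energy between the separate, relaxed molecules of the two sides at ωB97M-V/def2-TZVP//B3LYP-D3(BJ)/def2-SVP in the gas phase for the isopropyl member, -77.0 kcal/mol, is lower than that for the tert-butyl member, -73.9 kcal/mol.

Finally, here is the same pair of barriers from the geometry calculations: the barrier in electronic energy above the separated molecules at B3LYP-D3(BJ)/def2-SVP in the gas phase for the tert-butyl member, 16.3 kcal/mol, is higher than that for the isopropyl member, 14.4 kcal/mol.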